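In `CCC(C)=[C:8]=[O:1].O=[C:4]=[CH:9]C(F)(F)F>>CC/C(C)=[C:8]1\[O:1][C:4](=O)[C@@H:9]1C(F)(F)F`, C9-C8 forms and C4-O1 forms, while C9-C4 drops to a single bond and C8-O1 drops to a single bond. The step drawn here, read from left to right, is a [2+2] cycloaddition of two ketenes to a 4-alkylidene beta-lactone (the diketene type). On the left stand two separate ketenes. In `CCC(C)=[C:8]=[O:1]`, C8 is the central carbon, doubly bonded to O1 and to a carbon that bears a methyl group and an ethyl group. In `O=[C:4]=[CH:9]C(F)(F)F`, C4 is the central carbon, doubly bonded to an unlabelled oxygen and to C9, and C9 bears one hydrogen and the trifluoromethyl group. On the right stands one molecule, `CC/C(C)=[C:8]1\[O:1][C:4](=O)[C@@H:9]1C(F)(F)F`, which contains a four-membered ring of three carbons and one oxygen. Each ketene supplies two of the ring atoms: C8 and O1 come from the first, C4 and C9 from the second. In the product, C4 is a carbonyl carbon bonded to O1 and C9. C8 carries a double bond outside the ring to the carbon with the methyl and ethyl groups, and the ethyl group is drawn on the same side of that double bond as O1. C9 is a stereocentre, drawn as one configuration. The comparison is of electronic energies in the gas phase; the two levels differ in how the energy is computed, not in the structures: the geometries are those of B3LYP-D3(BJ)/def2-SVP; reaction energies are differences between the separate, relaxed molecules of the two sides. For this step the calculation gives a reaction energy of -32.7 kcal/mol at B3LYP-D3(BJ)/def2-SVP and of -24.6 kcal/mol at B3LYP-D3(BJ)/def2-TZVP: the reaction energy shifts by +8.1 kcal/mol. Over 134 counted steps of this class, the median shift is +6.4 kcal/mol and eight of ten fall between +5.9 kcal/mol and +7.2 kcal/mol; this step is among those counted and lies over that span. With a further step of this class in hand, add 6.4 kcal/mol to the value at B3LYP-D3(BJ)/def2-SVP, and the result estimates that step's reaction energy at B3LYP-D3(BJ)/def2-TZVP, with a margin of 0.8 kcal/mol, that span's farthest reach from its median; the margin tells how well the one level can stand in for the other in this class, not how accurate either is. On this step: -32.7 kcal/mol plus 6.4 kcal/mol gives -26.3 kcal/mol, where B3LYP-D3(BJ)/def2-TZVP gives -24.6 kcal/mol; the difference, 1.7 kcal/mol, is outside the margin. For steps of this kind the more reliable ωB97M-V/def2-TZVP puts the reaction energy about 7 kcal/mol lower than B3LYP-D3(BJ)/def2-TZVP does, which would make it about -32 kcal/mol for this step.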